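Bonds to track in `C[S:8]Cc1ccoc1.C#C[CH2:6][Br:3]>>C#C[CH2:6][S@+:8](C)Cc1ccoc1.[Br-:3]`: S8-C6 forms, C6-Br3 breaks. As drawn, from left to right, this step is a bimolecular alkylation of a sulfide by an alkyl halide to a sulfonium salt. C6 is the methylene carbon between the alkyne and Br3. S8 starts with two carbon neighbours and ends with three and a formal positive charge, and Br3 leaves as bromide. Two neutral molecules go in; a cation and an anion come out.

Note to self: keep three questions apart. How high is the barrier of this one saddle point? In which kind of energy is it quoted? From which zero is it counted? Every barrier in these notes belongs to the same saddle point.

Start with the convention: the level is ωB97M-V/def2-TZVP//B3LYP-D3(BJ)/ma-def2-SVP (with p functions on hydrogen) in a conductor-like polarizable continuum model of acetonitrile and the energies are given in electronic energy, unless something else is named; a barrier is counted from the separated molecules; the geometries were optimised in that medium too. The saddle point carries a barrier in electronic energy above the separated molecules at ωB97M-V/def2-TZVP//B3LYP-D3(BJ)/ma-def2-SVP (with p functions on hydrogen) in a conductor-like polarizable continuum model of acetonitrile that comes to 16.9 kcal/mol.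

Now walk through the kinds of energy. Zero-point energy is the vibrational energy a molecule keeps even in its lowest state. With that term included, the saddle point has a barrier in electronic energy with zero-point energy above the separated molecules at ωB97M-V/def2-TZVP//B3LYP-D3(BJ)/ma-def2-SVP (with p functions on hydrogen) in a conductor-like polarizable continuum model of acetonitrile that comes to 16.9 kcal/mol. Enthalpy is the next stop, with a barrier in enthalpy above the separated molecules at ωB97M-V/def2-TZVP//B3LYP-D3(BJ)/ma-def2-SVP (with p functions on hydrogen) in a conductor-like polarizable continuum model of acetonitrile that comes to 17.2 kcal/mol. Free energy in its plain form brings a barrier in free energy (harmonic, 1 atm) above the separated molecules at ωB97M-V/def2-TZVP//B3LYP-D3(BJ)/ma-def2-SVP (with p functions on hydrogen) in a conductor-like polarizable continuum model of acetonitrile that comes to 27.7 kcal/mol. The low modes are the next thing to treat, and the calculation then has a barrier in free energy (low modes after Grimme, 1 atm) above the separated molecules at ωB97M-V/def2-TZVP//B3LYP-D3(BJ)/ma-def2-SVP (with p functions on hydrogen) in a conductor-like polarizable continuum model of acetonitrile that comes to 29.3 kcal/mol. The standard state comes after that. On the plain route the saddle point has a barrier in free energy (harmonic, 1 M) above the separated molecules at ωB97M-V/def2-TZVP//B3LYP-D3(BJ)/ma-def2-SVP (with p functions on hydrogen) in a conductor-like polarizable continuum model of acetonitrile that comes to 25.8 kcal/mol. On the route with the treated low modes it has a barrier in free energy (low modes after Grimme, 1 M) above the separated molecules at ωB97M-V/def2-TZVP//B3LYP-D3(BJ)/ma-def2-SVP (with p functions on hydrogen) in a conductor-like polarizable continuum model of acetonitrile that comes to 27.4 kcal/mol.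

All of that uses one zero. The two partners also form a complex at the reactant end of the path, and that minimum is a starting point of its own. From there the saddle point has a barrier in electronic energy above the complex of the two partners at ωB97M-V/def2-TZVP//B3LYP-D3(BJ)/ma-def2-SVP (with p functions on hydrogen) in a conductor-like polarizable continuum model of acetonitrile that comes to 19.5 kcal/mol. From the same minimum, the count with the treated low modes comes to a barrier in free energy (low modes after Grimme, 1 M) above the complex of the two partners at ωB97M-V/def2-TZVP//B3LYP-D3(BJ)/ma-def2-SVP (with p functions on hydrogen) in a conductor-like polarizable continuum model of acetonitrile that comes to 20.1 kcal/mol.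

How far apart do the two zeros lie? Counted from the complex of the two partners the barrier in electronic energy at B3LYP-D3(BJ)/ma-def2-SVP (with p functions on hydrogen) in a conductor-like polarizable continuum model of acetonitrile is 3.5 kcal/mol higher than counted from the separated molecules. One caution: in a basis of this size each partner borrows the other's basis functions once the two are close, which lowers the complex and the transition state by a few kcal/mol against the separated molecules (basis-set superposition).

Where does the step lead? The step has a reaction energy of -9.9 kcal/mol in electronic energy between the minima at the two ends of the path at B3LYP-D3(BJ)/ma-def2-SVP (with p functions on hydrogen) in a conductor-like polarizable continuum model of acetonitrile. The step shows a reaction energy of -9.6 kcal/mol in electronic energy between the minima at the two ends of the path at ωB97M-V/def2-TZVP//B3LYP-D3(BJ)/ma-def2-SVP (with p functions on hydrogen) in a conductor-like polarizable continuum model of acetonitrile.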